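`C[C:4](O)([NH2:2])[C:7](C)(C)C`

C4 bears a hydroxyl group, a methyl group, the amino nitrogen N2 and C7, the central carbon of a tert-butyl group. N2 bears two hydrogens, and one of them is H2. C7 carries three methyl groups. The reaction as drawn is `C[C:4](O)([NH2:2])[C:7](C)(C)C>>[H]/[N:2]=[C:4](/C)O.C[CH:7](C)C`. C7-H2 forms, N2-H2 breaks, C4-C7 breaks, and C4-N2 rises to a double bond. The reacting atoms form a ring of four atoms at the transition state.

What can be inferred from that alone? The forecaster reasoned that a hydrogen transfer across such a ring would be costly. It argued that C7 should take on carbanion-like character at the saddle point. It thought that C4-C7 should be unusually weak between two fully substituted carbons. It reasoned that the lone pairs of the hydroxyl and amino groups should help the emerging double bond. The forecaster judged the barrier by setting these costs against these aids. The forecaster expected C4-C7 to change before C7-H2. It pictured C4 flattening and H2 moving only then. It reasoned that the bonds lost and gained would be of comparable strength, so that the transition state should be central. It expected a single stage.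

Each of those claims needs testing against the calculation. Bond orders are Wiberg bond orders in the IAO basis and charges are IAO charges. Throughout, energies are given in electronic energy at B3LYP-D3(BJ)/def2-SVP in the gas phase, unless something else is named, and a barrier is counted from the minimum at the reactant end of the path.

Where do H2, N2, C4 and C7 stand near the start? At 1% of the stretch of the path in which the bonds change the electronic energy at B3LYP-D3(BJ)/def2-SVP in the gas phase is 20.7 kcal/mol above the minimum at the reactant end of the path, with C7-H2 at 2.57 Å (bond order 0.00), N2-H2 at 1.01 Å (0.92), C4-C7 at 1.97 Å (0.78).

Where does the transition state lie? The transition state comes at 67% of the stretch of the path in which the bonds change.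

What do the bonds around H2 show at that saddle point? At 67% of the stretch of the path in which the bonds change the electronic energy at B3LYP-D3(BJ)/def2-SVP in the gas phase is 86.0 kcal/mol above the minimum at the reactant end of the path, with C7-H2 at 1.56 Å (bond order 0.22), N2-H2 at 1.29 Å (0.39), C4-C7 at 2.34 Å (0.25).

How does C7-H2 compare with its neighbours there? At the transition state, C7-H2 is less advanced than N2-H2, and at the transition state, C4-C7 is further along than C7-H2.

Do the bonds change together or one after the other? The blind forecast that C4-C7 would change before C7-H2 along the path has the numbers leaning in its favour: they put C4-C7 ahead, though not by enough on every measure for a firm call.

As for the course of the path, the forecast that the path would run in one stage holds: along the path the bonds change in one stage.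

How far have the three bonds got at the saddle point? The blind forecast that the transition state would be central holds: the three forming and breaking bonds have made 52% of their change in bond order at the transition state, on average: by that measure (under 40% early, over 60% late) it is central; where it lies on the way, in per cent of the stretch, is another measure.

At 67% of the stretch of the path in which the bonds change the path is not yet at its end: the energy there lies 84.4 kcal/mol above the minimum at the product end of the path.

Next comes a reaction energy of 1.6 kcal/mol in electronic energy between the minima at the two ends of the path at B3LYP-D3(BJ)/def2-SVP in the gas phase.

How high is the saddle point above the reactant end? The calculation gives a 91.9 kcal/mol barrier in electronic energy above the minimum at the reactant end of the path at ωB97M-V/def2-TZVP//B3LYP-D3(BJ)/def2-SVP in the gas phase. Beside it stands an 86.0 kcal/mol barrier in electronic energy above the minimum at the reactant end of the path at B3LYP-D3(BJ)/def2-SVP in the gas phase. The blind forecast of 65.0 kcal/mol for the barrier in electronic energy above the minimum at the reactant end of the path at B3LYP-D3(BJ)/def2-SVP in the gas phase was 21.0 kcal/mol too low.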